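`C/[N:8]=[N+:9](\C)[N-:1]C(=O)C(F)(F)F.Cl[C:2]#[CH:3]>>C[N:8]1[N:9](C)[N:1](C(=O)C(F)(F)F)[CH:3]=[C:2]1Cl`

`C/[N:8]=[N+:9](\C)[N-:1]c1cc(F)cc(F)c1.Cl[C:2]#[CH:3]>>C[N:8]1[N:9](C)[N:1](c2cc(F)cc(F)c2)[CH:3]=[C:2]1Cl`

One class holds both reactions shown: taken from left to right as drawn, either one is a 1,3-dipolar cycloaddition of an azimine to an alkyne.

The single change between the two structures lies on N1: the trifluoroacetyl member bears a trifluoroacetyl group there, the 3,5-difluorophenyl member a 3,5-difluorophenyl group. On the left-hand side of each reaction stand two molecules. One is the azimine, an open chain of three nitrogens, N8, N9 and N1, with a methyl group on N8 and another on N9; a double bond joins N8 to N9, N9 carries a formal positive charge and N1 a formal negative charge. The other is the alkyne, with a triple bond between C2 and C3, chlorine on C2 and hydrogen on C3. On the right-hand side of each reaction stands one molecule, a five-membered ring of N8, N9, N1, C3 and C2 that carries no formal charges. Two bonds form, N8-C2 and N1-C3. N8-N9 drops to a single bond, and C2-C3 drops to a double bond. No bond drawn on the left-hand side breaks. The changed group is attached directly to N1, an atom whose bonds change: on the left-hand side N1 is the charged end of the chain, on the right-hand side a ring nitrogen between N9 and C3. The trifluoroacetyl group is attached through its carbonyl carbon, with its three fluorines on the carbon beyond it. The 3,5-difluorophenyl group is attached through a ring carbon, with its two fluorines on the ring carbons meta to that point of attachment.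

A reaction energy is, for both members, the difference between the separate, relaxed molecules of the two sides, left-hand side subtracted from right-hand side; a difference of 1.0 kcal/mol or less is too close to call; above that, the lower reaction energy is the more negative or less positive one; only the medium changes; the reaction energies stay electronic and at B3LYP-D3(BJ)/def2-SVP; reactants and products keep their gas-phase structures, and the solvent model is applied to these in a single-point calculation.

In the gas phase the reaction energy of the trifluoroacetyl member is -69.6 kcal/mol and that of the 3,5-difluorophenyl member -61.6 kcal/mol, so that the trifluoroacetyl member lies 8.0 kcal/mol lower.

Taken in a conductor-like polarizable continuum model of toluene, the reaction energy is -64.8 kcal/mol in the trifluoroacetyl member's case and -59.2 kcal/mol in the 3,5-difluorophenyl member's, so that the trifluoroacetyl member lies 5.6 kcal/mol lower.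

The difference, the 3,5-difluorophenyl member's reaction energy less the trifluoroacetyl member's, is itself a reaction energy: that of a formal exchange, the 3,5-difluorophenyl member's reaction run forwards and the trifluoroacetyl member's run backwards.

On going from the gas phase to the conductor-like model of toluene the reaction energy of the trifluoroacetyl member shifts by +4.8 kcal/mol, the one of the 3,5-difluorophenyl member by +2.4 kcal/mol; that takes the difference from +8.0 kcal/mol to +5.6 kcal/mol: a change of 2.4 kcal/mol.

For this class the count runs over 570 pairs, which draw on 377 reactions: 0.8 kcal/mol is the median size of a difference's change, 3.7 kcal/mol that of a reaction energy's shift; in eight pairs out of ten the change is 1.7 kcal/mol or less; a lower member is named in the gas phase in 447 pairs; in the conductor-like model of toluene that member stays lower in 423, gives way in none, and the call is too close in 24; this pair was itself counted.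

Looking ahead to the next pair of this class, the difference in the conductor-like model of toluene can be put equal to the one in the gas phase, a rule that is off by 1.7 kcal/mol or less eight times out of ten; the ranking is kept in 423 of 447 ranked pairs; single reaction energies are shifted at least twice as much, 3.7 kcal/mol against 0.8 kcal/mol in the median; what is measured is the change of medium, not the error of the continuum model.

This pair's own difference changes by 2.4 kcal/mol between the two settings, outside the rule's 1.7 kcal/mol; the trifluoroacetyl member stays the lower member, in the gas phase and in the conductor-like model of toluene.

How often such an estimate holds was counted on some computed cases of the class; for further cases it may hold less often.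

On the same geometries the more reliable ωB97M-V/def2-TZVP gives gas-phase reaction energies of -66.9 kcal/mol for the trifluoroacetyl member and -63.0 kcal/mol for the 3,5-difluorophenyl member.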